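Start with the groups sitting on the two reacting carbons as drawn: `COC(=O)[CH2:2][C:8]1([N+:6](=[O:4])[O-:1])CCC1>>COC(=O)[CH:2]=[C:8]1CCC1.[N:6](=[O:4])[OH:1]`. The step drawn here, read from left to right, is a five-centre loss of nitrous acid from a nitroalkane. The starting material, `COC(=O)[CH2:2][C:8]1([N+:6](=[O:4])[O-:1])CCC1`, is a methyl ester. Its C2 is a methylene carbon, joined to the ester carbonyl carbon and to C8, and H2 is one of its two hydrogens. C8 belongs to a four-membered carbon ring and carries the nitro group through N6. That nitrogen bears the formal positive charge and has two oxygens: O4, drawn with a double bond, and O1, drawn with a single bond and the formal negative charge. O1 is the atom that takes up the hydrogen, as the H2-O1 bond forms and the H2-C2 bond breaks. On the other carbon, the C8-N6 bond breaks. C2-C8 rises to a double bond, giving `COC(=O)[CH:2]=[C:8]1CCC1`, where C2 now bears one hydrogen beside the ester group and C8 has lost its nitrogen. The other product is nitrous acid, `[O:4]=[N:6][OH:1]`, with the former H2 on O1. Electronic energies in the gas phase, barriers from the reactant at its lowest located minimum; both levels on geometries from B3LYP-D3(BJ)/def2-SVP. This step's barrier is 40.0 kcal/mol at B3LYP/def2-SVP and 40.6 kcal/mol at B3LYP-D3(BJ)/def2-SVP: it moves by +0.6 kcal/mol. In its class 94 steps are computed alike, median move +0.4 kcal/mol; between -0.3 kcal/mol and +1.1 kcal/mol fall eight of ten moves: this step lies inside that span. A small median move, +0.4 kcal/mol: the allowance is what to mind; for a next step computed alike, put the B3LYP-D3(BJ)/def2-SVP barrier at the B3LYP/def2-SVP barrier plus the class's median, allowance 0.7 kcal/mol: in the class itself that held for eight of ten or more of the steps. Left as it stands, this step's 40.0 kcal/mol at B3LYP/def2-SVP lies 0.6 kcal/mol from its barrier at B3LYP-D3(BJ)/def2-SVP; once the median is added the distance is 0.2 kcal/mol (the sum: 40.4 kcal/mol): within the allowance. This step is itself among the 94 steps counted.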